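A: The bonds, as drawn in `[H]/[O+]=C(/C)[N:7]1[CH-:4][C@:6]1(C)CN>>C/C(O)=[N:7]\[CH:4]=[C:6](/C)CN`: C6-N7 breaks and C6-C4 rises to a double bond. No bond forms between atoms that start apart.

B: What does the reactant look like around those atoms?

A: The reactant holds a three-membered ring. Its members are N7, C4 and C6. C4 is drawn with a minus sign. C6 has four different neighbours: N7, C4, a methyl carbon and an aminomethyl carbon. Outside the ring, N7 carries a carbon that bears a methyl group and has a double bond to an oxygen. That oxygen holds a hydrogen and is drawn with a plus sign.

B: Does C4 keep its hydrogen, and does the oxygen keep its own?

A: Both do, so no hydrogen moves from one heavy atom to another. The aminomethyl group is drawn the same on both sides.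

B: And the other side of the arrow?

A: The product `C/[C:6](=[CH:4]\[N:7]=C(/C)O)CN` is an open chain and is drawn with neither sign. N7 stays on C4 and has a double bond to the carbon that bears the hydroxyl group and the methyl group. C6 now has three neighbours: C4, the methyl carbon and the aminomethyl carbon.

B: Then these are the open questions. How high is the barrier? Where on the path does the transition state lie? Does the path stop at an intermediate between the ring and the chain? Where does the ring bond reach its midpoint?

A: We walk it from the reactant end. What follows is electronic energy at B3LYP-D3(BJ)/def2-SVP in the gas phase wherever nothing else is named, with each barrier counted from the minimum at the reactant end of the path. The charges are IAO charges and the bond orders are of Wiberg's kind, in the IAO basis. The ring bond C6-N7 is the one to look at: at 2% of the stretch of the path in which the bonds change the electronic energy at B3LYP-D3(BJ)/def2-SVP in the gas phase is 3.2 kcal/mol above the minimum at the reactant end of the path, with C6-N7 at 1.49 Å (bond order 0.83).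

B: Next I want the saddle point. Where does it lie, and how high is it?

A: The transition state lies at 53% of the stretch of the path in which the bonds change. The calculation gives a barrier of 8.2 kcal/mol in electronic energy above the minimum at the reactant end of the path at B3LYP-D3(BJ)/def2-SVP in the gas phase, and beside it stands a barrier of 8.9 kcal/mol in electronic energy above the minimum at the reactant end of the path at ωB97M-V/def2-TZVP//B3LYP-D3(BJ)/def2-SVP in the gas phase.

B: How does that position read against the changes in the bonds?

A: Judged by how far the bond changes have come, the transition state is early.

B: Does the path stop at an intermediate anywhere between the ring and the chain?

A: The path runs in one stage.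

B: Where, then, does the ring bond reach its midpoint?

A: C6-N7 is half changed at 60% of the stretch of the path in which the bonds change.

B: Now look beyond the saddle point, at the same ring bond and at the energy of the molecule there.

A: Beyond the saddle point, at 75% of the stretch of the path in which the bonds change the electronic energy at B3LYP-D3(BJ)/def2-SVP in the gas phase is 2.5 kcal/mol above the minimum at the reactant end of the path, with C6-N7 at 1.93 Å (bond order 0.24). The point at 75% of that stretch is not the path's end: its energy stands 71.8 kcal/mol above the minimum at the product end of the path. The step has a -69.3 kcal/mol reaction energy in electronic energy between the minima at the two ends of the path at B3LYP-D3(BJ)/def2-SVP in the gas phase.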